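Start with the ring as drawn: `CC(=O)[C:7]1=[CH:5][CH2:6][O:1][S@:8](=O)[CH2:9]1`. Walk around it from O1 and you pass C6, C5, C7, C9 and S8 before coming back to O1, six ring atoms in all. Sulfur and oxygen stand side by side in the ring, and S8 carries one further oxygen outside it. C6 is a methylene group on O1, and C9 is a methylene group on S8. C7 and C5 share the ring double bond. C5 bears one hydrogen and C7 bears the acetyl group, the one carbon substituent on the ring. That puts the acetyl group directly next to C9, one of the two carbons that must give up its bond to a ring neighbour.

Now the change as drawn: `CC(=O)[C:7]1=[CH:5][CH2:6][O:1][S@:8](=O)[CH2:9]1>>CC(=O)[C:7]([CH:5]=[CH2:6])=[CH2:9].O=[S:8]=[O:1]`. Two bonds break, C9-S8 and C6-O1, and the ring comes apart into two molecules, the diene `[CH2:6]=[CH:5][C:7](=[CH2:9])C(C)=O` and sulfur dioxide, `O=[S:8]=[O:1]`. S8 and O1 leave as one unit, still joined, while the four carbons C9, C7, C5 and C6 stay together as the chain of the diene. The drawing shows no new link between atoms that were apart: every pair joined in the products is already joined in the ring. What changes among those pairs is the bonding. C9-C7 rises to a double bond, C5-C6 rises to a double bond, C7-C5 drops to a single bond, and O1-S8 rises to a double bond. The acetyl group simply rides along on C7.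

Where, then, is the fork? The bonds are the same on both paths, and so are the products. The paths differ by name, one endo and one exo. The exo path starts from `CC(=O)[C:7]1=[CH:5][CH2:6][O:1][S@@:8](=O)[CH2:9]1`, drawn with the opposite handedness at S8. That choice is arbitrary: the two drawn rings are mirror images, and either enantiomer can take either path.

The forecaster pictured the oxygen outside the ring lying over the forming diene in the endo shape. The forecaster reasoned that this oxygen would pick up a weak contact with the emerging double bonds there, and that the sulfur lone pair would stay clear of the new pi system. In the exo shape that contact should be lost, and the sulfur lone pair should face the forming diene at some cost in repulsion. The acetyl group on C7 was thought to be about equally remote from that oxygen in both shapes, so it should not split the paths. The forecaster judged that the flexibility of a six-membered transition structure would keep the split modest. The forecaster expected that the endo path would have the lower barrier.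

The level is ωB97M-V/def2-TZVP//B3LYP-D3(BJ)/def2-SVP in the gas phase and the energies are given in electronic energy, unless something else is named; a barrier is counted from the reactant at its lowest located minimum. For the order of the two paths, the blind forecast that the endo path would have the lower barrier holds: the barrier in electronic energy above the reactant at its lowest located minimum at ωB97M-V/def2-TZVP//B3LYP-D3(BJ)/def2-SVP in the gas phase on the endo path, 27.9 kcal/mol, is lower than that on the exo path, 29.6 kcal/mol. The blind forecast of 1.5 kcal/mol for the gap by which the endo path would lie below the other, both barriers taken in electronic energy above the reactant at its lowest located minimum at ωB97M-V/def2-TZVP//B3LYP-D3(BJ)/def2-SVP in the gas phase, came out 0.2 kcal/mol too small, which counts as a hit.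

Side by side in the calculation, the endo path is favoured over the exo path, of the paths computed. The barrier in electronic energy above the reactant at its lowest located minimum at ωB97M-V/def2-TZVP//B3LYP-D3(BJ)/def2-SVP in the gas phase of the endo path lies 1.7 kcal/mol below that of the exo path.

What do the two transition states look like? On each path the reacting atoms form a ring of six atoms, endo on one path and exo on the other. The bond orders are of Wiberg's kind, in the IAO basis and the charges are IAO charges, at B3LYP-D3(BJ)/def2-SVP. Along the way from the ring to the two product molecules, the transition state is central in both paths. Next come the two breaking bonds and the atoms that carry them: the two paths are about the same in the mean share of their change in bond order that the two breaking bonds have made, the charge on C9, the charge on C6, the charge on O1, the charge on S8 and the synchronicity, all at the transition state.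

Both paths end at the same pair of molecules, the diene and sulfur dioxide. For that end of the journey, the reaction energy in electronic energy between the separate, relaxed molecules of the two sides at ωB97M-V/def2-TZVP//B3LYP-D3(BJ)/def2-SVP in the gas phase on the exo path, 14.0 kcal/mol, and that on the endo path, 14.0 kcal/mol, are about the same. One last look at the two barriers: the barrier in electronic energy above the reactant at its lowest located minimum at B3LYP-D3(BJ)/def2-SVP in the gas phase on the exo path, 24.7 kcal/mol, and that on the endo path, 23.8 kcal/mol, are about the same.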